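Look at the drawn structures, all of you: `[CH2:2]1C(C(NCc2c(cccc2)Cl)=O)(CCN(C1)c1c2cc[nH]c2ncn1)N.O=C1[N:1](C(c2c1cccc2)=O)[O:6]>>c1(Cl)c(CNC([C@]2([CH:2]CN(CC2)c2ncnc3[nH]ccc32)N)=O)cccc1.c1ccc2C(=O)[N:1]([OH:6])C(c2c1)=O`. On the left stand the substrate and the phthalimide oxyl. The substrate carries a six-membered ring with one nitrogen in it, and that nitrogen bears a fused two-ring heterocycle. C2 is a ring methylene carbon, and its neighbour in the ring carries an amino group and an amide group. In the phthalimide oxyl, O6 sits on the imide nitrogen N1. What changes? H2-O6 forms and C2-H2 breaks. The drawing shows a hydrogen atom transfer to the phthalimide N-oxyl radical.

How high would you put the barrier with only these drawings in front of you? The forecaster was shown the drawings, the bonds that change, the method and the questions, and no number. The forecaster reasoned that the new oxygen-hydrogen bond should be fairly weak, because the adjacent nitrogen and the electron-withdrawing imide should stabilise the oxyl radical, but it was mistaken about the imide, whose carbonyl groups lessen the stabilisation that the nitrogen gives. An unactivated secondary carbon-hydrogen bond was expected to be stronger, so the forecaster expected an uphill step. The forecaster judged that C2 should gain little help from its neighbours. It reasoned that the ring nitrogen was too remote to help the radical directly. The amino and amide groups were expected to exert an inductive pull against a polar transition state. Some binding between the partners should be lost at the saddle point, and that loss should raise the barrier.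

And the geometry? The forecaster thought an uphill step should give a somewhat late transition state. It expected C2-H2 to be clearly stretched there, and it expected H2-O6 to be shorter than C2-H2.

Now you can open the calculation. For the energies, gas-phase electronic energy is meant, measured from the complex of both partners. Both geometries and energies were computed with the neural network potential OrbMol v2. The potential stands in for ωB97M-V with def2-TZVPD. Each electronic energy includes a correction from a small network trained on similar steps at the potential's target DFT level. What separates the two sides overall? The calculation gives an energy of reaction of 11.0 kcal/mol from start to end of the path, the products lying together as one complex. And how high is the saddle point? The climb comes out as a barrier of 27.3 kcal/mol. The blind guess of 18.0 kcal/mol for the barrier ended up 9.3 kcal/mol too low. The start is one located arrangement of the partners, in one conformer, which need not be the lowest.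

What about the bond that joins O6 to N1? The optimised structures have N1-O6 measuring 1.25 Å at the start of the path, then an N1-O6 distance of 1.33 Å at the transition state, then an N1-O6 distance of 1.36 Å at the product end of the path.

Where does the transferring hydrogen stand relative to oxygen? The product side has H2-O6 of length 0.99 Å at the product end of the path, and the saddle point has H2-O6 at 1.18 Å at the transition state. The forecast of 1.19 Å for H2-O6 was 0.01 Å too long.

And relative to carbon? Here you read a C2-H2 distance of 1.09 Å at the reactant end of the path and a C2-H2 distance of 1.33 Å at the saddle. The guess of 1.33 Å for C2-H2 came out right to the printed digit. Zero-point energy is missing from the electronic energies, while a hydrogen moves in this step. A hydrogen bond that is not drawn joins the former H2 to a nitrogen (two bonds from C2) at the end.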